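`O=[C:5]1[C@@H:3]2[C@H](c3ccncc3)C[C@@H:8]([CH:7]=[CH:4]2)[O:9]1`

Look for two bonds, C3-C5 and C8-O9, in the reaction as drawn: `O=[C:5]1[C@@H:3]2[C@H](c3ccncc3)C[C@@H:8]([CH:7]=[CH:4]2)[O:9]1>>O=[C:5]=[O:9].c1cc([C@@H]2C[CH:8]=[CH:7][CH:4]=[CH:3]2)ccn1`. The step drawn here, read from left to right, is a retro-Diels-Alder loss of carbon dioxide from the bicyclic adduct of a 2-pyrone and an alkene.

What are you looking at on the left? The reactant is a bicyclic lactone in which C3 and C8 are the bridgeheads, joined by three bridges of two atoms each. One bridge is C5 and O9, and C5 is a carbonyl carbon that carries a doubly bonded oxygen in addition to O9. A second bridge is C4 and C7, joined by a double bond. The third bridge runs through two unlabelled carbons: one that carries a pyridine ring, attached through the ring carbon opposite the ring nitrogen, and one methylene carbon.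

What sits at the reacting atoms? C3 carries one hydrogen and is bonded to the carbon with the pyridine ring. C8 carries one hydrogen and is bonded to the methylene carbon.

Now, what changes? C3-C5 breaks, and C8-O9 is lost. Which pairs of atoms are newly joined? None: the new bonding lies between atoms that are already neighbours. C3-C4 rises to a double bond, and C7-C8 rises to a double bond. C4-C7 drops to a single bond. O9-C5 rises to a double bond.

What do you have on the right? Two separate molecules. One is carbon dioxide, `O=[C:5]=[O:9]`, built from C5 and its two oxygens. The other is `C1=CC[C@@H](c2ccncc2)C=C1`, a six-membered carbocycle that bears the pyridine ring.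

Both levels are run on one set of geometries, from B3LYP-D3(BJ)/def2-SVP; a reaction energy is the difference between the separate, relaxed molecules of the two sides; electronic energies in the gas phase are used throughout. This step's reaction energy is -9.3 kcal/mol at B3LYP/def2-SVP and -3.6 kcal/mol at B3LYP-D3(BJ)/def2-SVP: the reaction energy shifts by +5.7 kcal/mol. In this class, with 384 steps counted, the shift has a median of +6.2 kcal/mol, eight of ten from +5.5 kcal/mol to +7.2 kcal/mol; among those counted, this step lies inside that span. For a further step of this class, the reaction energy at B3LYP-D3(BJ)/def2-SVP is estimated as the one at B3LYP/def2-SVP plus 6.2 kcal/mol, usually to within 1.0 kcal/mol, that span's farthest reach from its median; what the margin covers is the shift's spread among the counted steps, not the error of either level. Applied to this step, the rule turns -9.3 kcal/mol into -3.1 kcal/mol (plus 6.2 kcal/mol), where B3LYP-D3(BJ)/def2-SVP gives -3.6 kcal/mol, a gap of 0.5 kcal/mol, inside the margin.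

How often such an estimate holds was counted on some computed cases of the class; for further cases it may hold less often.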